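I start with what is drawn. The alkyne is `[CH:8]#[C:9]COC`: C8 is the terminal carbon, and C9 carries the methoxymethyl group. The nitrone partner comes in two forms, `[CH2:5]=[N+:7]([O-:2])CC(=O)OC` and `[CH2:5]=[N+:7]([O-:2])C1CC1`. In both, N7 is bonded to the methylene end C5 and to O2. The one difference is the group on N7: (methoxycarbonyl)methyl in one member, cyclopropyl in the other. That group sits next to C5 and O2, the two nitrone atoms that gain bonds. N7 itself forms no new bond. I write the step out once, for the (methoxycarbonyl)methyl member: `COC(=O)C[N+:7](=[CH2:5])[O-:2].COC[C:9]#[CH:8]>>COC[C:9]1=[CH:8][CH2:5][N:7](CC(=O)OC)[O:2]1`. C5-C8 forms. O2-C9 forms. C5-N7 drops to a single bond. C8-C9 drops from a triple to a double bond.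

Now, what should the group do? The forecaster reasoned that the nitrone's filled orbital would donate into the alkyne's empty one. It reasoned that a richer nitrone should then have a lower barrier. The forecaster expected the ester carbonyl to pull density away from N7 and make the nitrone a poorer donor. The forecaster thought the bent bonds of the cyclopropyl ring would push density toward N7 and raise the donor orbital. It concluded that the cyclopropyl member would have the lower barrier. The forecaster guessed a size for that gap as well.

I turn to the calculation. Energies are given in electronic energy at ωB97M-V/def2-TZVP//B3LYP-D3(BJ)/def2-SVP in the gas phase, unless something else is named, and a barrier is counted from the separated molecules. The blind forecast that the cyclopropyl member would have the lower barrier does not hold: the barrier in electronic energy above the separated molecules at ωB97M-V/def2-TZVP//B3LYP-D3(BJ)/def2-SVP in the gas phase for the (methoxycarbonyl)methyl member, 8.5 kcal/mol, is lower than that for the cyclopropyl member, 11.6 kcal/mol. As to the size of the gap, the blind forecast of 1.5 kcal/mol for the gap by which the cyclopropyl member would lie below the other, both barriers taken in electronic energy above the separated molecules at ωB97M-V/def2-TZVP//B3LYP-D3(BJ)/def2-SVP in the gas phase, came out 4.6 kcal/mol too large. I note that the barrier in electronic energy above the separated molecules at ωB97M-V/def2-TZVP//B3LYP-D3(BJ)/def2-SVP in the gas phase of the (methoxycarbonyl)methyl member lies 3.1 kcal/mol below that of the cyclopropyl member.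

Next, the transition states. In each member the reacting atoms form a ring of five atoms. The group stands on N7, and N7 links C5 to O2. I ask about C5-C8, then about O2-C9. Charges are IAO charges and bond orders are Wiberg bond orders in the IAO basis, at B3LYP-D3(BJ)/def2-SVP. The two members are about the same in the share of its change in bond order that C5-C8 has made, the share of its change in bond order that O2-C9 has made, the charge on C5, the charge on O2, the charge on C8 and the charge on C9, all at the transition state. And where on the path does each saddle point sit? The transition state is early in both members.

Where does each step end? Each closes a five-membered ring, giving `COCC1=CCN(CC(=O)OC)O1` and `COCC1=CCN(C2CC2)O1`. Now the reaction energies. The reaction energy in electronic energy between the separate, relaxed molecules of the two sides at ωB97M-V/def2-TZVP//B3LYP-D3(BJ)/def2-SVP in the gas phase for the cyclopropyl member, -52.8 kcal/mol, is higher than that for the (methoxycarbonyl)methyl member, -55.7 kcal/mol.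

I close with the method that made the geometries. The barrier in electronic energy above the separated molecules at B3LYP-D3(BJ)/def2-SVP in the gas phase for the cyclopropyl member, 6.6 kcal/mol, is higher than that for the (methoxycarbonyl)methyl member, 1.6 kcal/mol.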